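Student: How high is the barrier of this step, and how much does the number differ from one level of theory to another?

Tutor: Let us take it slowly and begin with the drawing: `Br[C:4]([CH:3]=[CH2:8])=[CH2:6].CC(=O)OC[CH:2]=[O:7]>>CC(=O)OC[C@H:2]1[CH2:8][CH:3]=[C:4](Br)[CH2:6][O:7]1`. In the diene, bromine sits on C4, and C4 also carries the methylene end C6 through a double bond. Its neighbour C3 carries the other methylene end, C8, through the second double bond. In the other molecule, C2 is the carbonyl carbon, doubly bonded to O7, and the acetoxymethyl group sits on C2. The bromine and the acetoxymethyl group stay where they are in the product.

Now read across the arrow. Two bonds form: C8-C2 and C6-O7. That closes a ring of six atoms, made of O7, C2, C8, C3, C4 and C6. C3-C4 rises to a double bond. C8-C3 drops to a single bond, C4-C6 drops to a single bond and C2-O7 drops to a single bond.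

The step drawn here, read from left to right, is a hetero-Diels-Alder reaction of a diene with a heterodienophile.

The calculation works with one set of geometries for this step. The saddle point and the minima on both sides were optimised at B3LYP-D3(BJ)/def2-SVP, and each other level is a single point on those geometries. At the saddle point the reacting atoms form a ring of six atoms, and the transition state is exo, with acetoxymethyl as the reference group.

Three questions stand open. How high is the barrier at the level of the geometry? What does each other level do to that number, and in which direction? And how large is the energy between the two sides of the arrow, level by level?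

The setting, unless another is named: electronic energy, B3LYP-D3(BJ)/def2-SVP, the gas phase, with a barrier measured from the separated molecules.

Take the shifts one level at a time, and leave the barriers themselves for a moment. B3LYP/def2-SVP shares its basis set with the level of the geometry. With B3LYP-D3(BJ)/def2-SVP as the reference, B3LYP/def2-SVP//B3LYP-D3(BJ)/def2-SVP gives a barrier, counted from the separated molecules, that is 8.1 kcal/mol higher, in electronic energy in the gas phase. M06-2X/def2-TZVP and PBE0-D3(BJ)/def2-TZVP share a basis set of their own. Begin with the first of this pair: with B3LYP-D3(BJ)/def2-SVP as the reference, M06-2X/def2-TZVP//B3LYP-D3(BJ)/def2-SVP gives a barrier, counted from the separated molecules, that is 7.0 kcal/mol higher, in electronic energy in the gas phase. The second of the pair is next: with B3LYP-D3(BJ)/def2-SVP as the reference, PBE0-D3(BJ)/def2-TZVP//B3LYP-D3(BJ)/def2-SVP gives a barrier, counted from the separated molecules, that is 2.2 kcal/mol higher, in electronic energy in the gas phase.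

With the shifts in hand, what are the barriers themselves? With the saddle point and the minima on both sides kept as optimised at B3LYP-D3(BJ)/def2-SVP, the barrier in electronic energy above the separated molecules in the gas phase comes to 19.0 kcal/mol at B3LYP-D3(BJ)/def2-SVP, 27.1 kcal/mol at B3LYP/def2-SVP, 26.0 kcal/mol at M06-2X/def2-TZVP and 21.2 kcal/mol at PBE0-D3(BJ)/def2-TZVP.

That leaves the last question, the energy between the two sides of the arrow, and we keep the same order of levels. The step has a reaction energy that comes to -30.0 kcal/mol between the separate, relaxed molecules of the two sides, in electronic energy at B3LYP-D3(BJ)/def2-SVP in the gas phase. Beside it stands a reaction energy that comes to -23.2 kcal/mol between the separate, relaxed molecules of the two sides, in electronic energy at B3LYP/def2-SVP//B3LYP-D3(BJ)/def2-SVP in the gas phase. Next comes a reaction energy that comes to -29.4 kcal/mol between the separate, relaxed molecules of the two sides, in electronic energy at M06-2X/def2-TZVP//B3LYP-D3(BJ)/def2-SVP in the gas phase. Then comes a reaction energy that comes to -32.3 kcal/mol between the separate, relaxed molecules of the two sides, in electronic energy at PBE0-D3(BJ)/def2-TZVP//B3LYP-D3(BJ)/def2-SVP in the gas phase.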